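`C/[CH:7]=[CH:10]/Cl.O=[N+]([O-])c1cccc([C:6](=[O:8])[O:5][OH:2])c1`

The question is what happens to the barrier of this epoxidation, and to its transition state, when the 3-nitrophenyl group on C6 of the peracid is replaced by a 4-chlorophenyl group.

The alkene `C/[CH:7]=[CH:10]/Cl` has a methyl group on C7 and a chlorine on C10, and it is the partner in both reactions. The peracid of the 3-nitrophenyl member is `O=[N+]([O-])c1cccc([C:6](=[O:8])[O:5][OH:2])c1`, and that of the 4-chlorophenyl member is `Clc1ccc([C:6](=[O:8])[O:5][OH:2])cc1`. In both, C6 carries the aryl ring, O8 and O5, while O5 is bonded to O2, which carries H2. The reaction as drawn is `C/[CH:7]=[CH:10]/Cl.O=[N+]([O-])c1cccc([C:6](=[O:8])[O:5][OH:2])c1>>C[C@@H:7]1[C@@H:10](Cl)[O:2]1.O=[N+]([O-])c1cccc([C:6]([OH:8])=[O:5])c1`. C7-O2 and C10-O2 form, O2-O5 and O2-H2 break, and H2-O8 forms. The change lies on the aryl ring: a nitro group meta to C6, or a chlorine para to C6. The varied group stands on C6, next to O5 and O8, each of which loses or gains a bond.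

The forecaster reasoned that the alkene would attack the outer oxygen of the peracid. It reasoned that a group pulling density out of the ring would make the peracid a stronger electrophile and the departing acid a better leaving group. The forecaster judged the nitro group a much stronger puller than the chlorine, even from the meta position. The forecaster expected the effect to pass through several bonds. The forecaster expected the 3-nitrophenyl member to have the lower barrier. The forecaster guessed a size for that gap as well.

Unless something else is named, an energy here is an electronic energy at ωB97M-V/def2-TZVP on geometries from B3LYP-D3(BJ)/def2-SVP in the gas phase and a barrier is counted from the separated molecules. The blind forecast that the 3-nitrophenyl member would have the lower barrier holds: the barrier in electronic energy above the separated molecules at ωB97M-V/def2-TZVP//B3LYP-D3(BJ)/def2-SVP in the gas phase for the 4-chlorophenyl member, 24.5 kcal/mol, is higher than that for the 3-nitrophenyl member, 23.0 kcal/mol. On the size of the gap, the blind forecast of 1.5 kcal/mol for the gap by which the 3-nitrophenyl member would lie below the other, both barriers taken in electronic energy above the separated molecules at ωB97M-V/def2-TZVP//B3LYP-D3(BJ)/def2-SVP in the gas phase, came out exactly right, which counts as a hit. Between the two peracids, the barrier in electronic energy above the separated molecules at ωB97M-V/def2-TZVP//B3LYP-D3(BJ)/def2-SVP in the gas phase of the 3-nitrophenyl member lies 1.5 kcal/mol below that of the 4-chlorophenyl member.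

Next come the two transition states, each read bond by bond. The bond orders are of Wiberg's kind, in the IAO basis, at B3LYP-D3(BJ)/def2-SVP. The transition state is early in both members.

C6 carries O5, and O5 holds the peroxide bond. The bond to ask about next is O2-O5. O2-O5 is further along than C10-O2 at the transition state of the 3-nitrophenyl member, and O2-O5 is further along than O2-H2 at the transition state of the 3-nitrophenyl member. At the transition state of the 4-chlorophenyl member, O2-O5 is further along than C10-O2, and at the transition state of the 4-chlorophenyl member, O2-O5 is further along than O2-H2.

The other oxygen on C6 is O8, the atom that takes up H2. For H2-O8, at the transition state of the 3-nitrophenyl member, H2-O8 is less advanced than O2-O5, and O2-O5 is further along than H2-O8 at the transition state of the 4-chlorophenyl member. The alkene carbon C7 receives O2 in the same step. On C7-O2 against H2-O8, at the transition state of the 3-nitrophenyl member, H2-O8 is less advanced than C7-O2, and at the transition state of the 4-chlorophenyl member, C7-O2 is further along than H2-O8.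

For O2-H2 in the 3-nitrophenyl member, at the transition state of the 3-nitrophenyl member, C7-O2 is further along than O2-H2, and at the transition state of the 3-nitrophenyl member, O2-H2 is less advanced than C10-O2. For O2-H2 in the 4-chlorophenyl member, at the transition state of the 4-chlorophenyl member, O2-H2 is less advanced than C7-O2, and at the transition state of the 4-chlorophenyl member, O2-H2 is less advanced than C10-O2.

Set side by side, the two members are about the same in the mean share of their change in bond order that the several forming and breaking bonds have made, the share of its change in bond order that C7-O2 has made, the share of its change in bond order that C10-O2 has made, the share of its change in bond order that H2-O8 has made, the share of its change in bond order that O2-H2 has made, the share of its change in bond order that O2-O5 has made and the synchronicity, all at the transition state. Where the step ends, the calculation gives a reaction energy for the 3-nitrophenyl member of -53.3 kcal/mol in electronic energy between the separate, relaxed molecules of the two sides at ωB97M-V/def2-TZVP//B3LYP-D3(BJ)/def2-SVP in the gas phase, and beside it a reaction energy for the 4-chlorophenyl member of -52.6 kcal/mol in electronic energy between the separate, relaxed molecules of the two sides at ωB97M-V/def2-TZVP//B3LYP-D3(BJ)/def2-SVP in the gas phase. Put as a comparison, the reaction energy in electronic energy between the separate, relaxed molecules of the two sides at ωB97M-V/def2-TZVP//B3LYP-D3(BJ)/def2-SVP in the gas phase for the 4-chlorophenyl member, -52.6 kcal/mol, and that for the 3-nitrophenyl member, -53.3 kcal/mol, are about the same. For the barriers once more, the barrier in electronic energy above the separated molecules at B3LYP-D3(BJ)/def2-SVP in the gas phase for the 4-chlorophenyl member, 12.9 kcal/mol, is higher than that for the 3-nitrophenyl member, 11.4 kcal/mol.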